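`C/[N+:4]([CH2-:3])=[CH:7]\[C:6](C)=O.CC[C:2]#[C:1]C>>CC[C:2]1=[C:1](C)[CH2:3][N:4](C)[C@@H:7]1[C:6](C)=O`

`C=C/[CH:7]=[N+:4](\C)[CH2-:3].CC[C:2]#[C:1]C>>C=C[C@@H:7]1[N:4](C)[CH2:3][C:1](C)=[C:2]1CC`

The two reactions drawn here belong to one class: read from left to right, each is a 1,3-dipolar cycloaddition of an azomethine ylide to an alkyne.

In both reactions the alkyne is the same molecule, with a methyl group on C1 and an ethyl group on C2. The ylide has the same core in both: C3, a methylene end with a formal negative charge, is bonded to N4, which bears a methyl group and a formal positive charge and has a double bond to C7. C7 carries one hydrogen. Two bonds form, C7-C2 and C3-C1, and the drawing breaks none. The C2-C1 triple bond becomes a double bond, and N4 ends as a neutral amine nitrogen with three single bonds. The one group that is changed stands on C7, directly on a reacting atom, where the new bond C7-C2 forms. In the acetyl member it is an acetyl group, joined to C7 through its carbonyl carbon C6. In the vinyl member it is a vinyl group, joined through one of its two alkene carbons. Each product is a five-membered ring of C1, C2, C7, N4 and C3, with its carbon-carbon double bond between C1 and C2. That ring bears methyl groups on N4 and C1, an ethyl group on C2, and on C7 the acetyl or vinyl group of its member.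

Either member's barrier starts from the separated molecules; the kind of energy and the medium stay the same throughout: electronic energy, in the gas phase; two barriers that lie 1.0 kcal/mol or less apart count as too close to call; no structure is optimised anew for either level: the geometries are those of B3LYP-D3(BJ)/def2-SVP.

The acetyl member's barrier stands at 8.5 kcal/mol and the vinyl member's at 4.0 kcal/mol at M06-2X/def2-TZVP: the two lie 4.5 kcal/mol apart, and the vinyl member has the lower barrier.

At ωB97M-V/def2-TZVP the calculation gives 7.5 kcal/mol for the acetyl member and 3.1 kcal/mol for the vinyl member: the two lie 4.4 kcal/mol apart, and the vinyl member has the lower barrier.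

The barriers move by -1.0 kcal/mol for the acetyl member and by -0.9 kcal/mol for the vinyl member between M06-2X/def2-TZVP and ωB97M-V/def2-TZVP; taken as the vinyl member's barrier less the acetyl member's, the gap is -4.5 kcal/mol at M06-2X/def2-TZVP and -4.4 kcal/mol at ωB97M-V/def2-TZVP, a move of 0.1 kcal/mol.

Among 120 counted pairs that 121 reactions of the class form, the sizes of the moves have these medians: 0.7 kcal/mol for a barrier, 0.2 kcal/mol for a gap; for eight of ten gaps the move is 0.3 kcal/mol or less; where the gap is called at M06-2X/def2-TZVP, in 74 pairs, the order holds at ωB97M-V/def2-TZVP in 67, turns in none and is too close to call in 7; the count takes in this pair too.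

With a further pair of the class in view, the gap at M06-2X/def2-TZVP carries over to ωB97M-V/def2-TZVP as it is, within 0.3 kcal/mol in eight cases of ten; the barriers themselves move at least twice as far: 0.7 kcal/mol in the median against 0.2 kcal/mol; these numbers leave aside how near either level comes to the truth.

This pair's own move of the gap, 0.1 kcal/mol, lies within the 0.3 kcal/mol that covers eight cases of ten; the order of the two holds, with the vinyl member the lower at M06-2X/def2-TZVP as at ωB97M-V/def2-TZVP.

How often such an estimate holds was counted on some computed cases of the class; for further cases it may hold less often.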